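Which bonds change in `CC[N+:5](=[CH2:7])[O-:2].C[C:4](C)=[S:8]>>CC[N:5]1[CH2:7][S:8][C:4](C)(C)[O:2]1`, and where does this step stand in its class? The left side holds two molecules. In `CC[N+:5](=[CH2:7])[O-:2]`, N5 bears an ethyl group, the methylene end C7 and the oxygen O2; N5 carries the formal positive charge, O2 the formal negative charge, and C7-N5 is drawn double. In `C[C:4](C)=[S:8]`, C4 bears two methyl groups and is drawn double to the sulfur S8. The step drawn here, read from left to right, is a 1,3-dipolar cycloaddition of a nitrone to a thiocarbonyl group. The right side is one molecule, `CC[N:5]1[CH2:7][S:8][C:4](C)(C)[O:2]1`, an uncharged five-membered ring running N5, C7, S8, C4, O2 and back to N5. Two bonds form: C7-S8 joins the methylene end to the sulfur, and O2-C4 joins the oxygen to the carbon with the two methyl groups. C7-N5 drops to a single bond, and S8-C4 drops to a single bond. As drawn, no bond breaks. C4 ends with four single bonds: to its two methyl groups, to O2 and to S8. Both levels are run on one set of geometries, from B3LYP-D3(BJ)/def2-SVP; the energies are electronic, in the gas phase; reaction energies are differences between the separate, relaxed molecules of the two sides. This step's reaction energy is -20.0 kcal/mol at B3LYP/def2-SVP and -27.9 kcal/mol at B3LYP-D3(BJ)/def2-SVP: a shift of -7.9 kcal/mol. For this class (40 counted steps), the same change of level shifts the reaction energy by -7.9 kcal/mol in the median, by -9.8 kcal/mol to -6.5 kcal/mol in eight of ten; this step, one of those counted, lies inside that span. On a further step of the class, the reaction energy at B3LYP-D3(BJ)/def2-SVP is estimated as the one at B3LYP/def2-SVP less 7.9 kcal/mol, allowing 1.9 kcal/mol (how far that span reaches from its median); the margin tells how well the one level can stand in for the other in this class, not how accurate either is. Worked on this step, -20.0 kcal/mol less 7.9 kcal/mol makes -27.9 kcal/mol: the value at B3LYP-D3(BJ)/def2-SVP, to the tenth.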